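Which bonds have to be made and broken in `C[Si:3](C)(C)[O:1]/[CH:9]=[CH:8]\[C:7](c1ccccn1)=[O:6]>>C[Si:3](C)(C)[O:6]/[C:7](c1ccccn1)=[CH:8]\[CH:9]=[O:1]`? O6-Si3 forms and O1-Si3 breaks: one silicon-oxygen bond is made and one is lost.

As drawn, from left to right, this step is a 1,5-shift of a silyl group between the two oxygens of a silyl enol ether of a 1,3-dicarbonyl compound.

What is the reactant? Si3 carries three methyl groups and O1. O1 stands on C9, which bears one hydrogen and is double-bonded to C8. C8 also bears one hydrogen and is joined by a single bond to C7. C7 is a carbonyl carbon, double-bonded to O6, and its third bond goes to a pyridine ring, at the ring carbon next to the ring nitrogen. As drawn, O1 and C7 stand cis across the C8-C9 double bond.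

What links the two oxygens? A chain of three carbons, C9, C8 and C7, runs from O1 to O6. Both molecules are neutral and are isomers of each other. No bond of the pyridine ring changes, and the ring nitrogen has no bond to Si3 on either side.

Which other bonds change along the chain? C9-O1 rises to a double bond. C8-C9 drops to a single bond. C7-C8 rises to a double bond. O6-C7 drops to a single bond.

What is new in `C[Si:3](C)(C)[O:6]/[C:7](=[CH:8]\[CH:9]=[O:1])c1ccccn1`? C9 is now an aldehyde carbon, still bearing its hydrogen, and O1 bears no silicon. C7 now carries the silylated oxygen O6 beside the pyridine ring. As drawn, O6 and C9 stand cis across the new double bond.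

Barriers from the reactant at its lowest located minimum, in electronic energy, in the gas phase, on geometries optimised at B3LYP-D3(BJ)/def2-SVP.

Between M06-2X/def2-TZVP and ωB97M-V/def2-TZVP this step's barrier moves by -1.3 kcal/mol: from 12.2 kcal/mol to 10.9 kcal/mol.

Of its class 96 steps are computed alike: for them that move has a median of -1.3 kcal/mol, and eight of ten lie between -1.8 kcal/mol and -0.6 kcal/mol: this step lies inside that span.

In eight of ten or more of these steps the class's median, added to the barrier at M06-2X/def2-TZVP, gave the barrier at ωB97M-V/def2-TZVP to within 0.7 kcal/mol: on a next step of the class computed alike allow for that much.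

For this step the sum is 10.9 kcal/mol and the barrier at ωB97M-V/def2-TZVP 10.9 kcal/mol: 0.0 kcal/mol apart, within the allowance; without the median added the miss is 1.3 kcal/mol; this step is itself among the 96 steps counted.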